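Notes to self on the fragmentation of `C=[C:4]([NH:2][NH2:9])[C:1](N)=O`. The ring of reacting atoms comes first, because everything else hangs on it. Going round: C1, C4, N2, N9, H9, and back to C1. That makes five atoms, and this is the ring at the transition state. With labels the reactant is `C=[C:4]([C:1](N)=O)[NH:2][NH2:9]`. C1 is the carbonyl carbon of the amide group, C4 is the alkene carbon that carries both the amide and the hydrazine unit, N2 is the nitrogen attached to C4, N9 is the terminal nitrogen, and H9 is one of the hydrogens on N9.

Whole reaction for reference: `C=[C:4]([C:1](N)=O)[NH:2][NH2:9]>>N[CH:1]=O.[H]/[N:9]=[NH+:2]\[C-:4]=C`.

What the drawings demand: C1-C4 breaks, N9-H9 breaks, C1-H9 forms. So H9 travels across the ring from N9 to C1, and the amide carbon leaves C4 as `NC=O`. The other fragment is `[H]/[N:9]=[NH+:2]\[C-:4]=C`, drawn with a positive formal charge on N2 and a negative one on C4. N2-N9 is drawn single in the reactant and double in that product.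

Questions to carry along the path. Does the hydrogen leave N9 and arrive at C1 in one motion, or are there two separate events? Where on the path does the transition state lie? How high is the climb?

Two conventions, said once. On bond orders: by bond order is meant the Wiberg bond order in the IAO basis. On energies: barriers are counted from the minimum at the reactant end of the path; unless something else is named they are given in electronic energy, in the gas phase, at B3LYP-D3(BJ)/def2-SVP.

Start at the reactant end and look at the three changing bonds, in particular at the distance H9 has to cover to reach C1. In the calculation, at 1% of the stretch of the path in which the bonds change the electronic energy at B3LYP-D3(BJ)/def2-SVP in the gas phase is 24.3 kcal/mol above the minimum at the reactant end of the path, with C1-H9 at 2.17 Å (bond order 0.02), C1-C4 at 1.72 Å (0.84), N9-H9 at 1.02 Å (0.90).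

Now the hydrogen question. The same atom H9 sits in both the breaking bond and the forming bond, and the computed path says that along the path C1-H9 and N9-H9 change together. As for the shape of the whole thing, the path runs in one stage.

Next, the location of the top: the transition state comes at 53% of the stretch of the path in which the bonds change. The height there comes out as a barrier of 79.6 kcal/mol in electronic energy above the minimum at the reactant end of the path at B3LYP-D3(BJ)/def2-SVP in the gas phase. A single-point recalculation on the same geometries yields a barrier of 85.8 kcal/mol in electronic energy above the minimum at the reactant end of the path at ωB97M-V/def2-TZVP//B3LYP-D3(BJ)/def2-SVP in the gas phase.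

Finally the product end. Things to check here: whether H9 now sits at bonding distance from C1, how wide the gap between C1 and C4 has become, and where the energy stands once the two fragments are drawn apart. On the computed path, at 98% of the stretch of the path in which the bonds change the electronic energy at B3LYP-D3(BJ)/def2-SVP in the gas phase is 68.4 kcal/mol above the minimum at the reactant end of the path, with C1-H9 at 1.12 Å (bond order 0.85), C1-C4 at 2.53 Å (0.06), N9-H9 at 2.00 Å (0.05).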